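A ring of five atoms carries every change in this reaction. Three of its atoms come from `Clc1cccc([N:9]=[N+:3]=[N-:8])c1`: the chain N9, N3, N8, with N9 bearing the chlorophenyl ring, N3 in the middle and N8 at the open end. The other two come from `C=CC(=O)[CH:7]=[CH2:6]`: C7, which carries the carbonyl group, and C6, the methylene end of the same double bond. The second vinyl group, on the other side of the carbonyl, stays out of the ring and stands unchanged in both products.

What are the ways of closing that ring? Each end of the nitrogen chain can meet either carbon, and that gives a fork. The substituted carbon at terminal nitrogen path is drawn as `Clc1cccc([N:9]=[N+:3]=[N-:8])c1.C=CC(=O)[CH:7]=[CH2:6]>>C=CC(=O)[C@H:7]1[N:8]=[N:3][N:9](c2cccc(Cl)c2)[CH2:6]1`. Here N9-C6 forms and N8-C7 forms, giving `C=CC(=O)[C@@H]1CN(c2cccc(Cl)c2)N=N1`. The substituted carbon at substituted nitrogen path is drawn as `Clc1cccc([N:9]=[N+:3]=[N-:8])c1.C=CC(=O)[CH:7]=[CH2:6]>>C=CC(=O)[C@@H:7]1[N:9](c2cccc(Cl)c2)[N:3]=[N:8][CH2:6]1`. Here N9-C7 forms and N8-C6 forms, giving `C=CC(=O)[C@H:7]1[CH2:6][N:8]=[N:3][N:9]1c1cccc(Cl)c1`. Two bonds form on each path, and on each of them C6-C7 drops to a single bond and N9-N3 drops to a single bond. Three things are open. Which new bond is the shorter at each saddle point, how high does each saddle point stand, and can one path be named over the other?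

For the transition states, by bond order is meant the Wiberg bond order in the IAO basis, by charge the IAO charge, at B3LYP-D3(BJ)/def2-SVP. On the route to `C=CC(=O)[C@@H:7]1[CH2:6][N:9](c2cccc(Cl)c2)[N:3]=[N:8]1`, which new bond is the shorter? N9-C6 at the transition state of the substituted carbon at terminal nitrogen path, 2.06 Å, is shorter than N8-C7, 2.24 Å. The structure is s-cis: the non-reacting carbonyl group on C7 has its oxygen on the same side of its bond to C7 as the double bond C6-C7.

The same question goes to the route to `C=CC(=O)[C@H:7]1[CH2:6][N:8]=[N:3][N:9]1c1cccc(Cl)c1`, whose transition state is s-cis as well. N8-C6 at the transition state of the substituted carbon at substituted nitrogen path, 1.96 Å, is shorter than N9-C7, 2.24 Å. How does this pair of lengths read as progress along the path? N8-C6 is further along than N9-C7 at the transition state of the substituted carbon at substituted nitrogen path. And where do the two saddle points lie between starting molecules and products? The transition state is early in both paths.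

How high do these two saddle points stand? Energies come in at this point: energies are given in electronic energy at ωB97M-V/def2-TZVP//B3LYP-D3(BJ)/def2-SVP in the gas phase and a barrier is counted from the separated molecules, unless something else is named. The barrier in electronic energy above the separated molecules at ωB97M-V/def2-TZVP//B3LYP-D3(BJ)/def2-SVP in the gas phase on the substituted carbon at substituted nitrogen path, 15.5 kcal/mol, and that on the substituted carbon at terminal nitrogen path, 15.1 kcal/mol, are about the same. What gap separates the two? The barrier in electronic energy above the separated molecules at ωB97M-V/def2-TZVP//B3LYP-D3(BJ)/def2-SVP in the gas phase of the substituted carbon at terminal nitrogen path and that of the substituted carbon at substituted nitrogen path lie 0.4 kcal/mol apart, which counts as about the same. Can one path be named on these barriers? The substituted carbon at terminal nitrogen path and the substituted carbon at substituted nitrogen path lie too close to name a winner.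

What differs between the two saddle points in the atoms of the ring? Start with N9, which carries a new bond on each path. The charge on N9 at the transition state of the substituted carbon at terminal nitrogen path, -0.15 e, is more positive than that at the transition state of the substituted carbon at substituted nitrogen path, -0.18 e. N8, at the open end of the chain, is the next atom to ask about. The charge on N8 at the transition state of the substituted carbon at substituted nitrogen path, -0.13 e, and that at the transition state of the substituted carbon at terminal nitrogen path, -0.13 e, are about the same. Turning to the two carbons, the ring shows C6 with a charge of -0.20 e at the transition state of the substituted carbon at terminal nitrogen path beside C7 with a charge of -0.21 e. The other route has C7 with a charge of -0.17 e at the transition state of the substituted carbon at substituted nitrogen path beside C6 with a charge of -0.24 e.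

Where do the two products stand against the starting molecules? The reaction energy in electronic energy between the separate, relaxed molecules of the two sides at ωB97M-V/def2-TZVP//B3LYP-D3(BJ)/def2-SVP in the gas phase on the substituted carbon at substituted nitrogen path, -30.5 kcal/mol, and that on the substituted carbon at terminal nitrogen path, -31.0 kcal/mol, are about the same.

One question remains: how do the two barriers compare in the energies from the geometry optimisations? The barrier in electronic energy above the separated molecules at B3LYP-D3(BJ)/def2-SVP in the gas phase on the substituted carbon at substituted nitrogen path, 9.3 kcal/mol, and that on the substituted carbon at terminal nitrogen path, 9.3 kcal/mol, are about the same.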